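`C/[CH:7]=[CH:6]\CO.Fc1c(F)c(F)c([C:5](=[O:4])[O:2][OH:10])c(F)c1F`

The bonds to be made are C7-O10, C6-O10 and H10-O4, and the bonds to be broken are O10-H10 and O10-O2, in the labelled reaction `C/[CH:7]=[CH:6]\CO.Fc1c(F)c(F)c([C:5](=[O:4])[O:2][OH:10])c(F)c1F>>C[C@@H:7]1[C@H:6](CO)[O:10]1.Fc1c(F)c(F)c([C:5]([OH:4])=[O:2])c(F)c1F`. As drawn, from left to right, this step is an epoxidation of an alkene by a peracid (the Prilezhaev reaction). The alkene partner, `C/[CH:7]=[CH:6]\CO`, is a chain of four carbons with its double bond between C7 and C6. C7 carries a methyl group and one hydrogen; C6 carries a hydroxymethyl group and one hydrogen, and the two groups are drawn cis across the double bond. The oxidant, `Fc1c(F)c(F)c([C:5](=[O:4])[O:2][OH:10])c(F)c1F`, is pentafluoroperbenzoic acid: a benzene ring with five fluorine atoms and, on its sixth carbon, the carbonyl carbon C5. C5 bears the carbonyl oxygen O4 and the peroxy oxygen O2, and O2 is joined to O10, which carries H10. O10 leaves O2 and passes to the alkene, where it bridges C7 and C6. The product `C[C@@H:7]1[C@H:6](CO)[O:10]1` is an epoxide, a three-membered ring of C7, C6 and O10, in which C7-C6 drops to a single bond. Both ring carbons are stereocentres, each bearing one hydrogen. H10 leaves O10 and passes to O4. The second product, `Fc1c(F)c(F)c([C:5]([OH:4])=[O:2])c(F)c1F`, is pentafluorobenzoic acid. In its carboxylic acid group O4 is the hydroxyl oxygen, and C5-O4 drops to a single bond. O2 is the carbonyl oxygen of that group, and O2-C5 rises to a double bond. Electronic energies in the gas phase are used throughout; by reaction energy is meant the difference between the separate, relaxed molecules of the two sides; one set of geometries, optimised at B3LYP-D3(BJ)/def2-SVP, serves both levels. At B3LYP-D3(BJ)/def2-SVP this step's reaction energy is -54.7 kcal/mol; at B3LYP-D3(BJ)/def2-TZVP it is -51.2 kcal/mol: a shift of +3.5 kcal/mol. For this class (503 counted steps), the median shift is +2.8 kcal/mol and eight of ten fall between +2.3 kcal/mol and +3.4 kcal/mol; among those counted, this step lies over that span. With a further step of this class in hand, add 2.8 kcal/mol to the value at B3LYP-D3(BJ)/def2-SVP, and the result estimates that step's reaction energy at B3LYP-D3(BJ)/def2-TZVP, with a margin of 0.6 kcal/mol (how far that span reaches from its median); it is the shift's spread that the margin measures: how near either level comes to the true value is another matter. Applied to this step, the rule turns -54.7 kcal/mol into -51.9 kcal/mol (plus 2.8 kcal/mol), where B3LYP-D3(BJ)/def2-TZVP gives -51.2 kcal/mol; the difference, 0.7 kcal/mol, is outside the margin.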